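`CC(=O)/[CH:4]=[N+:5](/C)[O-:2].C1CC1[CH:6]=[CH2:1]`

The question is how this step runs along its path: how high its barrier stands, where its transition state lies and in what order its new bonds change.

The ring of atoms in which the bonds change has five members: C4, N5, O2, C1 and C6. The reaction as drawn is `CC(=O)/[CH:4]=[N+:5](/C)[O-:2].C1CC1[CH:6]=[CH2:1]>>CC(=O)[C@H:4]1[N:5](C)[O:2][CH2:1][C@@H:6]1C1CC1`. The step drawn here, read from left to right, is a 1,3-dipolar cycloaddition of a nitrone to an alkene.

On the left, C4 carries a hydrogen and a carbonyl group that also bears a methyl group, and C4 is joined by a double bond to N5. N5 carries a methyl group and O2, with a formal positive charge on N5 and a formal negative charge on O2. In the partner, C6 carries a cyclopropyl group and is joined by a double bond to the methylene end C1. Two bonds form, C4-C6 and O2-C1, and these close a five-membered ring in which N5 and O2 stay joined. C4-N5 drops to a single bond, and C6-C1 drops to a single bond. The cyclopropyl ring and the carbonyl group are drawn alike on both sides. The path followed here has an endo transition state, with the cyclopropyl group as the reference group, and the carbonyl group on C4 is s-trans there.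

For what comes next, here the level is B3LYP-D3(BJ)/def2-SVP in the gas phase, energies are told in electronic energy and a barrier is measured from the complex of the two partners, save where something else is named. For the bonds, bond orders are Wiberg bond orders in the IAO basis and charges are IAO charges.

The atoms to watch are C4 with C6 and O2 with C1. In the calculation, the point at 23% of the stretch of the path in which the bonds change has an electronic energy at B3LYP-D3(BJ)/def2-SVP in the gas phase of 11.5 kcal/mol above the complex of the two partners, with 2.51 Å for C4-C6 (bond order 0.12), 2.31 Å for O2-C1 (0.14).

Where does the transition state lie? The transition state lies at 52% of the stretch of the path in which the bonds change.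

How high is the barrier there? The calculation gives a barrier that comes to 18.0 kcal/mol above the complex of the two partners, in electronic energy at B3LYP-D3(BJ)/def2-SVP in the gas phase. Beside it stands a barrier that comes to 20.0 kcal/mol above the complex of the two partners, in electronic energy at ωB97M-V/def2-TZVP//B3LYP-D3(BJ)/def2-SVP in the gas phase.

Is the transition state early, central or late? Early or late is judged here by the bond orders: on average the two forming bonds have come 42% of their way at the transition state (early under 40%, late over 60%), which makes it central; the place on the way, in per cent of the stretch, is a second measure.

Which of the two new bonds has come further at the transition state? O2-C1 and C4-C6 are about equally far along at the transition state.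

Do O2-C1 and C4-C6 change together or one after the other along the path? Along the path O2-C1 and C4-C6 change together. Along the path the bonds change in one stage.

Back at C4-C6 and O2-C1, the point at 99% of the stretch of the path in which the bonds change has an electronic energy at B3LYP-D3(BJ)/def2-SVP in the gas phase of 10.5 kcal/mol below the complex of the two partners, with 1.65 Å for C4-C6 (bond order 0.90), 1.52 Å for O2-C1 (0.91). At 99% of that stretch the path is not yet at its end: the energy there lies 7.9 kcal/mol above the minimum at the product end of the path. For the step, the calculation finds a -18.4 kcal/mol reaction energy between the minima at the two ends of the path, in electronic energy at B3LYP-D3(BJ)/def2-SVP in the gas phase.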